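`C[C:4](=[O:7])[C:2](CC#N)=[C:10]=[O:1].FC(F)(F)[CH:3]=[O:8]>>C[C:4]1=[C:2](CC#N)[C:10](=[O:1])[O:8][C@@H:3](C(F)(F)F)[O:7]1`

`C[C:4](=[O:7])[C:2](C1CCCC1)=[C:10]=[O:1].FC(F)(F)[CH:3]=[O:8]>>C[C:4]1=[C:2](C2CCCC2)[C:10](=[O:1])[O:8][C@H:3](C(F)(F)F)[O:7]1`

One class holds both reactions shown: taken from left to right as drawn, either one is a [4+2] cycloaddition of an alpha-oxoketene with a carbonyl compound to a 1,3-dioxin-4-one.

Same in the cyanomethyl member and the cyclopentyl member: the aldehyde on the left-hand side, trifluoroacetaldehyde, and the labels on the reacting atoms. It brings C3 and O8, with the trifluoromethyl group and a hydrogen on C3. The other left-hand molecule is an open-chain ketene: C2 is double-bonded to C10, and C10 is double-bonded to O1. An acetyl group also sits on C2, with C4 as its carbonyl carbon and O7 as its oxygen.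

Right-hand side of each reaction: one molecule, a six-membered ring with two ring oxygens and one ring carbon-carbon double bond. By labels, the ring runs C4, C2, C10, O8, C3, O7 and closes back on C4. Two new bonds: O7-C3 forms and C10-O8 forms. Every pair of atoms bonded on the left is still bonded on the right, so what goes is double bonds only. O7-C4 drops to a single bond, C3-O8 drops to a single bond, and C2-C10 drops to a single bond. C4-C2 rises to a double bond.

The one changed group is on C2: cyanomethyl in the cyanomethyl member, cyclopentyl in the cyclopentyl member. On the left it sits on the ketene carbon C2; on the right it sits on that same atom, now a ring atom. So on both sides it stands on an atom whose bonds change. C2 is an end of neither new bond, but its neighbour C10 is an end of C10-O8.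

Lower means more negative or less positive, and a lower member is named only where the two differ by more than 1.0 kcal/mol; structures are not part of the comparison: reactants and products are those optimised at B3LYP-D3(BJ)/def2-SVP for both levels; either member's reaction energy is a difference between the separate, relaxed molecules of the two sides: right-hand side less left-hand side; only the level changes; the reaction energies stay electronic and in the gas phase.

At B3LYP/def2-SVP the cyanomethyl member shows a reaction energy of -30.9 kcal/mol, the cyclopentyl member one of -30.0 kcal/mol; the two differ by 0.9 kcal/mol: too close to call.

The cyanomethyl member has a reaction energy of -37.5 kcal/mol at B3LYP-D3(BJ)/def2-SVP, the cyclopentyl member one of -36.4 kcal/mol: a difference of 1.1 kcal/mol, and the cyanomethyl member lies lower.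

The difference, the cyclopentyl member's reaction energy less the cyanomethyl member's, is what a formal exchange would cost or give: the cyclopentyl member's reaction forwards together with the cyanomethyl member's backwards.

As the level changes, the cyanomethyl member's reaction energy shifts by -6.6 kcal/mol, the cyclopentyl member's by -6.4 kcal/mol; the difference between the two changes by 0.2 kcal/mol, from +0.9 kcal/mol to +1.1 kcal/mol.

Within the class (828 counted pairs from 470 reactions), a reaction energy shifts by 5.6 kcal/mol in the median, a difference by 0.5 kcal/mol (sizes only); eight in ten differences change by 1.1 kcal/mol at most; for the 572 pairs that can be ranked at B3LYP/def2-SVP, the ranking at B3LYP-D3(BJ)/def2-SVP is the same in 503, reversed in 1 and too close to call in 68; the pairs counted for the class include this pair.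

On a further pair from this class, no correction is applied: the difference at B3LYP/def2-SVP is taken over at B3LYP-D3(BJ)/def2-SVP, and eight times out of ten that misses by 1.1 kcal/mol or less; in 503 of the 572 ranked pairs the lower member stays the same; for a single reaction energy the median shift is 5.6 kcal/mol: at least twice a difference's 0.5 kcal/mol; the 1.1 kcal/mol reflects how the differences scatter, not how accurate either level is.

This pair: a change of 0.2 kcal/mol in the difference, within the 1.1 kcal/mol that covers eight pairs in ten; and a ranking is possible at B3LYP-D3(BJ)/def2-SVP (the cyanomethyl member lower) but not at B3LYP/def2-SVP.

How often such an estimate holds was counted on some computed cases of the class; for further cases it may hold less often.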